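What does the drawing itself vouch for? In `FC(F)(F)c1ccc([C:7]([CH:4]=[C:5]=[O:10])=[O:8])cc1` the aryl ring with its trifluoromethyl group sits on C7, which also bears O8, and next to C7 stands C4, joined to the ketene carbon C5 with its oxygen O10. In `C[C:2]#[CH:6]` a methyl group sits on C2, while C6 carries a hydrogen. The drawing ends at `C[c:2]1[o:8][c:7](-c2ccc(C(F)(F)F)cc2)[cH:4][c:5](=[O:10])[cH:6]1`. O8, C7, C4, C5, C6 and C2 all stand in its new ring, and O10 stays on C5 outside that ring. Which bonds must be made? Two bonds form, O8-C2 and C5-C6. As drawn, from left to right, this step is a [4+2] cycloaddition of an alpha-oxoketene with an alkyne to a 4H-pyran-4-one.

The forecaster reasoned that the aryl ring on C7 would draw electrons from the whole molecule and sharpen the electrophilic character of C5. It reasoned that the methyl group on C2 would make C6 the nucleophilic end and let C2 carry positive charge. From that polarity C6 should attack C5 first, and O8 should then close onto C2. The forecaster expected both events to pass through a single transition state in two stages. The forecaster judged that the transition state would be central. The forecaster thought that giving up an alkyne pi bond and bending the ketene would cost energy, and it reasoned that the good electronic match would offset part of that cost. It guessed a barrier from that balance.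

Now to test all of this. What follows is electronic energy at B3LYP-D3(BJ)/def2-SVP in the gas phase wherever nothing else is named, with each barrier counted from the complex of the two partners. The charges are IAO charges and the bond orders are of Wiberg's kind, in the IAO basis.

Where on the path does the saddle stand? The transition state lies at 31% of the stretch of the path in which the bonds change. The blind forecast that the transition state would be central does not hold: the two forming bonds have made 24% of their change in bond order at the transition state, on average: by that measure (under 40% early, over 60% late) it is early; where it lies on the way, in per cent of the stretch, is another measure.

How high is that saddle? The calculation gives a barrier in electronic energy above the complex of the two partners at ωB97M-V/def2-TZVP//B3LYP-D3(BJ)/def2-SVP in the gas phase that comes to 23.2 kcal/mol. The path's own profile carries a barrier in electronic energy above the complex of the two partners at B3LYP-D3(BJ)/def2-SVP in the gas phase that comes to 17.2 kcal/mol. The blind forecast of 22.0 kcal/mol for the barrier in electronic energy above the complex of the two partners at B3LYP-D3(BJ)/def2-SVP in the gas phase lies 4.8 kcal/mol over the calculated value.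

Do C5-C6 and O8-C2 change together, or one after the other? The blind forecast that C5-C6 would change before O8-C2 along the path holds: along the path C5-C6 changes before O8-C2. C5-C6 reaches half of its change at 39% of the stretch of the path in which the bonds change, and O8-C2 reaches half of its change at 64% of that stretch.

Does anything divide the path into parts? The blind forecast that the path would run in two stages does not hold: the path runs in one stage.

Now take the atoms O8, C2, C5 and C6: how close do they stand? At 49% of the stretch of the path in which the bonds change the electronic energy at B3LYP-D3(BJ)/def2-SVP in the gas phase is 12.1 kcal/mol above the complex of the two partners, with O8-C2 at 2.21 Å (bond order 0.30), C5-C6 at 1.72 Å (0.70).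

And further on, what has become of O8-C2 and C5-C6? At 96% of that stretch the energy is -36.5 kcal/mol, with O8-C2 at 1.52 Å (bond order 0.94), C5-C6 at 1.49 Å (1.03). At 96% of that stretch the path is not yet at its end: the energy there lies 21.8 kcal/mol above the minimum at the product end of the path. The whole step has a -58.3 kcal/mol reaction energy in electronic energy between the minima at the two ends of the path at B3LYP-D3(BJ)/def2-SVP in the gas phase.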